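`C[SiH:7](C)[O:4]/[CH:8]=[CH:6]\[C:1](C1CC1)=[O:5]`

Start with what you can see in the drawing. Si7 carries two methyl groups and a hydrogen, and it sits on O4. O4 is bonded to C8, and C8 is double-bonded to C6. C6 is joined to C1, which carries the cyclopropyl ring and the carbonyl oxygen O5. Written out, the step is `C[SiH:7](C)[O:4]/[CH:8]=[CH:6]\[C:1](C1CC1)=[O:5]>>C[SiH:7](C)[O:5]/[C:1](C1CC1)=[CH:6]\[CH:8]=[O:4]`.

As drawn, from left to right, this step is a 1,5-shift of a silyl group between the two oxygens of a silyl enol ether of a 1,3-dicarbonyl compound.

You can read the bond changes straight off the two sides. O5-Si7 forms and O4-Si7 breaks. C1-C6 and C8-O4 rise to double bonds, while O5-C1 and C6-C8 drop to single bonds.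

How high should the barrier be? The forecaster pictured silicon as briefly five-coordinate between the two oxygens. It reasoned that silicon would tolerate that arrangement readily. The forecaster reasoned that O4 and O5 would already sit close to one another. It expected the small groups on silicon to leave the approach of O5 free. The forecaster concluded that the barrier would lie clearly below that of a bond-breaking step without compensation.

And the two ends of the step? The forecaster reasoned that a ketone carbonyl would be stronger than an aldehyde carbonyl, and that this would favour the reactant. The more substituted alkene and the conjugation of the cyclopropyl ring should favour the product. The forecaster expected these effects to nearly cancel, with the ketone's preference winning and the step ending uphill.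

Now to the calculation: what follows is electronic energy at ωB97M-V/def2-TZVP on geometries from B3LYP-D3(BJ)/def2-SVP in the gas phase wherever nothing else is named, with each barrier counted from the reactant at its lowest located minimum. The saddle point stands at a barrier of 7.4 kcal/mol in electronic energy above the reactant at its lowest located minimum at ωB97M-V/def2-TZVP//B3LYP-D3(BJ)/def2-SVP in the gas phase. The blind forecast of 18.0 kcal/mol for the barrier in electronic energy above the reactant at its lowest located minimum at ωB97M-V/def2-TZVP//B3LYP-D3(BJ)/def2-SVP in the gas phase came out 10.6 kcal/mol too high.

What happens once you bring in the vibrations? Zero-point energy brings you to a barrier of 7.5 kcal/mol in electronic energy with zero-point energy above the reactant at its lowest located minimum at ωB97M-V/def2-TZVP//B3LYP-D3(BJ)/def2-SVP in the gas phase. In enthalpy you read a barrier of 6.7 kcal/mol in enthalpy above the reactant at its lowest located minimum at ωB97M-V/def2-TZVP//B3LYP-D3(BJ)/def2-SVP in the gas phase. With every mode harmonic, the free energy gives a barrier of 9.2 kcal/mol in free energy (harmonic, 1 atm) above the reactant at its lowest located minimum at ωB97M-V/def2-TZVP//B3LYP-D3(BJ)/def2-SVP in the gas phase.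

What is the treatment of low modes after Grimme? Each vibration's entropy is placed between that of a harmonic oscillator and that of a free rotor, the softer the vibration the closer to the rotor, while zero-point energy and enthalpy stay harmonic. With that treatment you have a barrier of 8.6 kcal/mol in free energy (low modes after Grimme, 1 atm) above the reactant at its lowest located minimum at ωB97M-V/def2-TZVP//B3LYP-D3(BJ)/def2-SVP in the gas phase.

What about the standard state? The harmonic route gives a barrier of 9.2 kcal/mol in free energy (harmonic, 1 M) above the reactant at its lowest located minimum at ωB97M-V/def2-TZVP//B3LYP-D3(BJ)/def2-SVP in the gas phase. The Grimme route gives a barrier of 8.6 kcal/mol in free energy (low modes after Grimme, 1 M) above the reactant at its lowest located minimum at ωB97M-V/def2-TZVP//B3LYP-D3(BJ)/def2-SVP in the gas phase.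

Where does the step lead? The step has a reaction energy in electronic energy between the minima at the two ends of the path at ωB97M-V/def2-TZVP//B3LYP-D3(BJ)/def2-SVP in the gas phase that comes to 1.3 kcal/mol. The path shows a reaction energy in electronic energy between the minima at the two ends of the path at B3LYP-D3(BJ)/def2-SVP in the gas phase that comes to 0.5 kcal/mol. The two sides have a reaction energy in electronic energy between the separate, relaxed molecules of the two sides at ωB97M-V/def2-TZVP//B3LYP-D3(BJ)/def2-SVP in the gas phase that comes to 1.3 kcal/mol. The blind forecast of 2.0 kcal/mol for the reaction energy in electronic energy between the separate, relaxed molecules of the two sides at ωB97M-V/def2-TZVP//B3LYP-D3(BJ)/def2-SVP in the gas phase came out 0.7 kcal/mol too high, which counts as a hit.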